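`C[C:6](C)=[C:7]=O.CC(C(C)C)=[C:5]=[O:4]`

Before any number is trusted, the drawing has to be read. Two methyl groups sit on C6 in `C[C:6](C)=[C:7]=O`, and C7 next to it carries the ketene oxygen. In `CC(C(C)C)=[C:5]=[O:4]`, C5 carries O4, and the carbon next to C5 bears a methyl group and an isopropyl group. These two partners give `C/C(C(C)C)=[C:5]1\[C:6](C)(C)[C:7](=O)[O:4]1`. As drawn, from left to right, this step is a [2+2] cycloaddition of two ketenes to a 4-alkylidene beta-lactone (the diketene type).

The labels tell what has to change. C6-C5 forms and C7-O4 forms, while C6-C7 drops to a single bond and C5-O4 drops to a single bond. The product as drawn holds a four-membered ring. In that product C5 is doubly bonded to the carbon bearing the methyl and isopropyl groups, C6 keeps its two methyl groups, and C7 holds the carbonyl oxygen.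

What has to be known before anyone quotes a barrier for this step? Which zero is meant, which method, which medium? The level is ωB97M-V/def2-TZVP//B3LYP-D3(BJ)/def2-SVP in the gas phase and the energies are given in electronic energy, unless something else is named; a barrier is counted from the separated molecules. For this saddle point the calculation gives a barrier of 23.4 kcal/mol in electronic energy above the separated molecules at ωB97M-V/def2-TZVP//B3LYP-D3(BJ)/def2-SVP in the gas phase.

A sceptic asks next: from where else can the count begin? The same saddle point carries a barrier of 27.6 kcal/mol in electronic energy above the complex of the two partners at ωB97M-V/def2-TZVP//B3LYP-D3(BJ)/def2-SVP in the gas phase. How far apart do the two starting points lie at the level of the geometries themselves? Counted from the complex of the two partners the barrier in electronic energy at B3LYP-D3(BJ)/def2-SVP in the gas phase is 6.1 kcal/mol higher than counted from the separated molecules. One caution: in a basis of this size each partner borrows the other's basis functions once the two are close, which lowers the complex and the transition state by a few kcal/mol against the separated molecules (basis-set superposition).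

What becomes of the height when the geometries stay and the method changes? With the saddle point and the minima on both sides kept as optimised at B3LYP-D3(BJ)/def2-SVP, the barrier in electronic energy above the separated molecules in the gas phase comes to 21.8 kcal/mol at B3LYP-D3(BJ)/def2-SVP, 23.3 kcal/mol at M06-2X/6-311+G(d,p), 18.9 kcal/mol at PBE0-D3(BJ)/def2-SVP and 23.4 kcal/mol at ωB97M-V/def2-TZVP. Each shift then has to be stated against the level of the geometries. Set against B3LYP-D3(BJ)/def2-SVP, M06-2X/6-311+G(d,p)//B3LYP-D3(BJ)/def2-SVP raises the barrier, counted from the separated molecules, by 1.5 kcal/mol, both in electronic energy in the gas phase. Set against B3LYP-D3(BJ)/def2-SVP, PBE0-D3(BJ)/def2-SVP//B3LYP-D3(BJ)/def2-SVP lowers the barrier, counted from the separated molecules, by 2.9 kcal/mol, both in electronic energy in the gas phase.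

The medium is still open, and two solvents, each in two continuum models, have to be checked. Going from the gas phase to a conductor-like polarizable continuum model of toluene at B3LYP-D3(BJ)/def2-SVP, in electronic energy, lowers the barrier, counted from the separated molecules, by 2.3 kcal/mol, and going from the gas phase to the SMD (solvation model based on density) continuum model of toluene at B3LYP-D3(BJ)/def2-SVP, in electronic energy, moves the barrier, counted from the separated molecules, by 1.0 kcal/mol, which counts as about the same. Going from the gas phase to a conductor-like polarizable continuum model of acetonitrile at B3LYP-D3(BJ)/def2-SVP, in electronic energy, lowers the barrier, counted from the separated molecules, by 4.5 kcal/mol, and going from the gas phase to the SMD (solvation model based on density) continuum model of acetonitrile at B3LYP-D3(BJ)/def2-SVP, in electronic energy, lowers the barrier, counted from the separated molecules, by 4.1 kcal/mol.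

Where does the step lead? The path ends with a reaction energy of -28.7 kcal/mol in electronic energy between the minima at the two ends of the path at B3LYP-D3(BJ)/def2-SVP in the gas phase. The same step shows a reaction energy of -32.1 kcal/mol in electronic energy between the minima at the two ends of the path at ωB97M-V/def2-TZVP//B3LYP-D3(BJ)/def2-SVP in the gas phase.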